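Start with what is drawn. Difluoromethyl member: `Cl[c:2]1o[cH:9][cH:8][cH:1]1.FC(F)[CH:4]=[O:3]>>FC(F)[C@@H:4]1[C@H:9]2O[C@:2](Cl)([CH:1]=[CH:8]2)[O:3]1`. Acetoxymethyl member: `Cl[c:2]1o[cH:9][cH:8][cH:1]1.CC(=O)OC[CH:4]=[O:3]>>CC(=O)OC[C@@H:4]1[C@H:9]2O[C@:2](Cl)([CH:1]=[CH:8]2)[O:3]1`. The ring partner is `Cl[c:2]1[cH:1][cH:8][cH:9]o1` in both, with chlorine on C2 and hydrogen on C9. The carbonyl partner brings C4 and O3, and C4 carries a hydrogen and the group that varies. That group is the one change between the two reactions. In the difluoromethyl group, both fluorines sit on the carbon bonded to C4. In the acetoxymethyl group, a methylene carbon stands between C4 and the ester oxygen.

Now the reacting atoms. C9-C4 forms and C2-O3 forms, two new bonds. C4-O3 drops to a single bond, C1-C2 and C9-C8 each drop to a single bond, and C8-C1 rises to a double bond. The varied group therefore sits directly on an atom that gains a bond, and not one atom away from it.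

Open points for later me: what does swapping the group do to the barrier? What happens at each of the two new bonds at the transition state? Does anything shift at C4 itself? Where does each step end?

The level is ωB97M-V/def2-TZVP//B3LYP-D3(BJ)/def2-SVP in the gas phase, the energies are given in electronic energy and a barrier is counted from the separated molecules, unless something else is named. In the calculation, going from the difluoromethyl member to the acetoxymethyl member raises the barrier in electronic energy above the separated molecules at ωB97M-V/def2-TZVP//B3LYP-D3(BJ)/def2-SVP in the gas phase by 4.3 kcal/mol, from 16.7 kcal/mol to 21.0 kcal/mol.

On to the transition states. By bond order is meant the Wiberg bond order in the IAO basis, by charge the IAO charge, at B3LYP-D3(BJ)/def2-SVP. For the difluoromethyl member, the reacting atoms form a ring of six atoms, endo. For the acetoxymethyl member, they also form a ring of six atoms, endo.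

The group stands on C4. The bond to ask about is C9-C4, and then its partner C2-O3. Which of the two has come further in each member? C9-C4 is further along than C2-O3 at the transition state of the difluoromethyl member. At the transition state of the acetoxymethyl member, C2-O3 is less advanced than C9-C4. Along the path, the transition state is central in both members.

Next, the overall progress and the other reacting atoms, side by side: the two members are about the same in the mean share of their change in bond order that the two forming bonds have made, the charge on C9, the charge on C2, the charge on O3 and the synchronicity, all at the transition state.

And C4, the atom that carries the group? The charge on C4 at the transition state of the acetoxymethyl member, 0.13 e, is more positive than that at the transition state of the difluoromethyl member, 0.10 e.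

Where does each step end? The reaction energy in electronic energy between the separate, relaxed molecules of the two sides at ωB97M-V/def2-TZVP//B3LYP-D3(BJ)/def2-SVP in the gas phase for the acetoxymethyl member, -3.4 kcal/mol, is higher than that for the difluoromethyl member, -6.2 kcal/mol.

One more look at the two barriers, for my own comparison: the barrier in electronic energy above the separated molecules at B3LYP-D3(BJ)/def2-SVP in the gas phase for the acetoxymethyl member, 18.6 kcal/mol, is higher than that for the difluoromethyl member, 14.5 kcal/mol.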